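Bonds to break and to make, by label, from `COC(=O)[C@H:4]1[CH2:2][C:1](=O)[N:6]1C>>COC(=O)[CH:4]=[CH2:2].C[N:6]=[C:1]=O`: C2-C1 breaks and C4-N6 breaks.

As drawn, from left to right, this step is a [2+2] cycloreversion of a beta-lactam to an alkene and an isocyanate.

No pair of atoms on the product side is newly joined. C2-C4 rises to a double bond, and N6-C1 rises to a double bond.

The reactant holds a four-membered ring of three carbons and one nitrogen. Its connections by label are N6 to C1, C1 to C2, C2 to C4 and C4 to N6. C1 is the carbonyl carbon of the lactam, with its oxygen outside the ring. C2 is a methylene carbon with two hydrogens. C4 carries one hydrogen and the methyl ester group, and it is drawn as a stereocentre. N6 carries a methyl group and no hydrogen.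

The product side has two separate molecules and no stereocentre. Methyl acrylate contains C2 and C4, with C2 as its terminal methylene end. Methyl isocyanate contains N6 and C1, and C1 stands between N6 and its oxygen, double-bonded to each.

The two levels differ in how the energy is computed, not in the structures: the geometries are those of B3LYP-D3(BJ)/def2-SVP; reaction energies are differences between the separate, relaxed molecules of the two sides; all energies are electronic energies in the gas phase.

For this step the calculation gives a reaction energy of 16.9 kcal/mol at B3LYP-D3(BJ)/def2-SVP and of 10.5 kcal/mol at B3LYP-D3(BJ)/def2-TZVP; that is a shift of -6.4 kcal/mol.

Among the 46 steps counted for this class, the same change of level shifts the reaction energy by -6.6 kcal/mol in the median, by -7.4 kcal/mol to -6.4 kcal/mol in eight of ten; this step is among those counted and lies at the upper end of that span.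

As to a further step of the class, the class's rule gives that step's reaction energy at B3LYP-D3(BJ)/def2-TZVP as the one at B3LYP-D3(BJ)/def2-SVP less 6.6 kcal/mol, usually to within 0.8 kcal/mol, that span's farthest reach from its median; the margin is on the shift between the two levels alone, not on how accurate either level is.

Applied to this step, the rule turns 16.9 kcal/mol into 10.3 kcal/mol (less 6.6 kcal/mol); the value computed at B3LYP-D3(BJ)/def2-TZVP is 10.5 kcal/mol; the difference, 0.2 kcal/mol, is inside the margin.

How often such an estimate holds was counted on some computed cases of the class; for further cases it may hold less often.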